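Look at the board, everyone. Here is the reaction as drawn: `C/[CH:7]=[N+:9](/C)[O-:4].C[CH:2]=[S:5]>>C[C@H:7]1[N:9](C)[O:4][C@H:2](C)[S:5]1`. What sits on the reacting atoms? Start on the left. C7 carries one hydrogen and a methyl group, and a double bond joins it to N9. N9 carries a second methyl group and is also joined to O4; the drawing gives N9 a formal plus charge and O4 a formal minus charge. O4 is bonded to N9 alone. Now the second molecule. C2 carries one hydrogen and a methyl group as well, and a double bond joins it to S5. S5 is bonded to C2 alone. You can count three methyl groups in all, one each on C7, N9 and C2.

The step drawn here, read from left to right, is a 1,3-dipolar cycloaddition of a nitrone to a thiocarbonyl group.

Which end of the nitrone meets which end of the thiocarbonyl group? Read the product. Walk round its ring and you pass C7, N9, O4, C2 and S5, and then you are back at C7. That is a ring of five atoms. C7-S5 is a new bond, and O4-C2 is a new bond. The oxygen end of the nitrone has gone to the carbon of the thiocarbonyl group, and the carbon end of the nitrone has gone to the sulfur.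

What becomes of the old double bonds? C7-N9 drops to a single bond. S5-C2 drops to a single bond. Does any bond break? Every atom keeps its old neighbours, the nitrogen-oxygen bond included, and the two new bonds come on top of them. The formal charges on N9 and O4 are gone in the product, where N9 is bonded to C7, O4 and its methyl group. O4 now links N9 to C2, and S5 links C2 to C7. What about the substituents? All three methyl groups stay on the atoms that carried them. C7 and C2 each hold four different neighbours, a methyl group, a hydrogen and two ring atoms, and the product is drawn with a defined configuration at each of them. The transition state of this step has the endo shape.

Energies are electronic, at B3LYP-D3(BJ)/def2-SVP in the gas phase, counted from the complex of the two partners; how far a bond has come means the share made of its change in Wiberg bond order between the path's two ends. The barrier comes to 3.9 kcal/mol, the reaction energy to -16.5 kcal/mol. At the saddle point C7-S5 measures 2.61 Å (bond order 0.27) and O4-C2 measures 1.99 Å (bond order 0.40). On the mean the two forming bonds have come 33% of their way at the saddle point; the 32 steps of its class computed alike show a median of 34%, eight of ten between 28% and 39%: this step lies inside that span. Of these steps the half with a reaction energy of -15.2 kcal/mol or under has its saddle points at a median of 32%, the other half at 37%: in this class the bonds have come less far at the saddle points of the more downhill steps; this step is of the more downhill half. Three classes, computed alike and ordered by their median reaction energies, each with that median and, behind it, the median of how far the bonds have come at its saddle points: a 1,3-dipolar cycloaddition of a nitrile sulfide to an alkyne, 382 steps: -75.1 kcal/mol, 18%; this step's class, 32 steps: -15.2 kcal/mol, 34%; a loss of carbon monoxide from a furan-2,3-dione to an alpha-oxoketene, 307 steps: +19.0 kcal/mol, 68%. On a next step of this step's class allow for 6 points to either side of the class's median: eight of ten or more of its steps lie within that; less far the more downhill that next step is.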